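`[c:1]1(-[c:4]2[c:7](ccc([cH:9]2)-c2cc(-c3ccc(F)cc3F)nnc2)[F:8])[c:5](cc(c[n:3]1)F)[F:6]`

A fluorinated benzene ring is bonded to a pyridazine ring, and the pyridazine ring is bonded in turn to a central benzene ring. That central ring is joined through C4-C1 to a fluorinated pyridine ring. The molecule is drawn here: `[c:1]1(-[c:4]2[c:7](ccc([cH:9]2)-c2cc(-c3ccc(F)cc3F)nnc2)[F:8])[c:5](cc(c[n:3]1)F)[F:6]`. The pyridazine ring sits on the benzene carbon next to C9. The pyridine ring enters the joining bond at C1, the carbon beside N3, and the central ring enters it at C4, which lies between C7 and C9. The moving part is the bond C4-C1. The step is a rotation about the bond linking two aromatic rings, through the flat form. Around C4-C1, C7 bears a fluorine, C9 bears a hydrogen, C5 bears a fluorine and N3 is bare. OrbMol v2 (a neural network potential) supplied structures and energies. Going through the plane brings C7 past N3 and C9 past C5.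

The forecaster took the arrangement with the fluorines pointing away from each other as the one that mattered, and judged the opposite flat form much worse. N3 carried no hydrogen, so F8 met little crowding there, and the forecaster placed the main penalty in electrostatic repulsion between the lone pairs on fluorine and nitrogen. On the other side, H9 against F6 looked tight but partly attractive, the electron-poor ring having made that hydrogen acidic. Conjugation across the bond was counted as recovering some energy in the flat form. The forecaster therefore pictured a moderately twisted minimum, less twisted than a biaryl with full ortho crowding yet clearly not flat. The barrier through the plane was judged small, above that of a simple phenylpyridine, which turns almost freely, and well below a true steric clash. The groups further out, the pyridazine ring included, were thought to buttress H9 barely at all.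

The calculation followed the rings through the plane. The twist of one ring against the other goes from about 50° in the first minimum to 1° at the saddle point and to about 55° in the second minimum. For the twist at the start the forecast stood at 40°, about 10° too narrow. The torsion C7-C4-C1-C5 is -179° at the transition state. Where C7 passes N3, F8···N3 closes to 2.59 Å at the saddle point. Where C9 passes C5, the nearest approach is H9···F6 at 2.03 Å. In the first minimum C4-C1 is 1.48 Å, at the transition state 1.49 Å, in the second minimum 1.48 Å. In the first minimum the angle C4-C1-N3 is 118°, at the saddle point 117°, in the second minimum 118°. The measure is gas-phase electronic energy, from the starting form. This step has a barrier of 4.8 kcal/mol. One initial conformer underlies the barrier. For the barrier the forecast stood at 2.5 kcal/mol, 2.3 kcal/mol too low. The potential approximates ωB97M-V in def2-TZVPD. The end lies at 0.2 kcal/mol against the start, which counts as level. The passage with C7 facing C5 was not computed.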